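`CCOC(=O)C[C:7](=[O:1])[CH2:9][SiH3:8]`

Si8-O1 has to be made and Si8-C9 has to be broken in the reaction as drawn, `CCOC(=O)C[C:7](=[O:1])[CH2:9][SiH3:8]>>CCOC(=O)C[C:7]([O:1][SiH3:8])=[CH2:9]`. As drawn, from left to right, this step is a 1,3-shift of a silyl group from carbon to oxygen. The left-hand molecule is a beta-keto ester: C7 is a carbonyl carbon, double-bonded to O1, and its two further bonds go to C9 and to a methylene carbon that leads on to the ethyl ester group. C9 is a methylene carbon with two hydrogens and Si8 as its substituents, and Si8 carries three hydrogens besides. The right-hand molecule is a silyl enol ether, an isomer of the left-hand one with the same atoms in a new connection. In it O1 stands between C7 and Si8, an oxygen with two single bonds. Si8-O1 is the new bond, and Si8-C9 is lost. C7-O1 drops to a single bond, and C9-C7 rises to a double bond. C9 is now a terminal methylene carbon, with C7 as its sole partner apart from its two hydrogens. The silicon atom bears no carbon on the product side: its neighbours there are O1 and three hydrogens. The geometries come from B3LYP-D3(BJ)/def2-SVP and stay the same at both levels; the comparison is of electronic energies in the gas phase; a reaction energy is the difference between the reactant and the product, each at its lowest located minimum. From B3LYP-D3(BJ)/def2-SVP to ωB97M-V/def2-TZVP this step's reaction energy goes from -5.4 kcal/mol to -7.7 kcal/mol, a shift of -2.3 kcal/mol. Over 203 counted steps of this class, the median shift is -1.8 kcal/mol and eight of ten fall between -2.6 kcal/mol and -0.4 kcal/mol; this step is among those counted and lies inside that span. With a further step of this class in hand, its reaction energy at B3LYP-D3(BJ)/def2-SVP less 1.8 kcal/mol stands for the one at ωB97M-V/def2-TZVP; 1.4 kcal/mol is the margin (how far that span reaches from its median); that margin is on the change of level alone. On this step: -5.4 kcal/mol less 1.8 kcal/mol gives -7.2 kcal/mol; the value computed at ωB97M-V/def2-TZVP is -7.7 kcal/mol; the two values lie 0.5 kcal/mol apart, inside the margin.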